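`CC(=O)[C:3]#[N+:2][S-:5].C/[N:8]=[CH:9]/CCC#N`

I begin with the groups. An acetyl group sits on C3. C3 is triple-bonded to N2, and N2, with a formal positive charge, carries S5, with a formal negative charge. On the other molecule, a methyl group sits on N8. C9 bears one hydrogen and a chain of two methylene units ending in a cyano group. N8 and C9 are joined by a double bond.

Now the step as drawn: `CC(=O)[C:3]#[N+:2][S-:5].C/[N:8]=[CH:9]/CCC#N>>CC(=O)[C:3]1=[N:2][S:5][N:8](C)[C@@H:9]1CCC#N`.

I read the bonds off that. C3-C9 forms. S5-N8 forms. C9-N8 drops to a single bond. C3-N2 is drawn triple on the left and double on the right. C3 and S5 of one molecule meet C9 and N8 of the other, so a five-membered ring closes through C3, N2, S5, N8 and C9. The acetyl group stays on C3, and the chain stays on C9.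

The step drawn here, read from left to right, is a 1,3-dipolar cycloaddition of a nitrile sulfide to an imine.

This way round is computed here as a rival to the other one; whether partners of these two kinds take it in an experiment is not said here.

Next, the geometry. The saddle point and the minima on both sides were optimised at B3LYP-D3(BJ)/def2-SVP. Each other level is a single point on those geometries. I have two questions. How high is the barrier at each level? How far does it shift from the geometry's own level, and in which direction?

Unless something else is named, an energy here is an electronic energy at B3LYP-D3(BJ)/def2-SVP in the gas phase, and a barrier is counted from the separated molecules.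

I take the shifts one at a time, one basis set after another. Going from B3LYP-D3(BJ)/def2-SVP to B3LYP-D3(BJ)/6-31G(d)//B3LYP-D3(BJ)/def2-SVP, in electronic energy in the gas phase, moves the barrier, counted from the separated molecules, by 0.2 kcal/mol, which counts as about the same. On to the next basis set: going from B3LYP-D3(BJ)/def2-SVP to B3LYP-D3(BJ)/def2-TZVP//B3LYP-D3(BJ)/def2-SVP, in electronic energy in the gas phase, raises the barrier, counted from the separated molecules, by 3.9 kcal/mol. Now I change functional and basis set at once. Going from B3LYP-D3(BJ)/def2-SVP to ωB97X-D/6-311+G(d,p)//B3LYP-D3(BJ)/def2-SVP, in electronic energy in the gas phase, raises the barrier, counted from the separated molecules, by 6.7 kcal/mol.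

I have the shifts. Now for the barriers themselves, in that same order. With the saddle point and the minima on both sides kept as optimised at B3LYP-D3(BJ)/def2-SVP, the barrier in electronic energy above the separated molecules in the gas phase comes to 5.8 kcal/mol at B3LYP-D3(BJ)/def2-SVP, 6.0 kcal/mol at B3LYP-D3(BJ)/6-31G(d), 9.7 kcal/mol at B3LYP-D3(BJ)/def2-TZVP and 12.5 kcal/mol at ωB97X-D/6-311+G(d,p).

The other end of the step remains, the product against the two starting molecules. I begin with the geometry's own level, which gives a reaction energy in electronic energy between the separate, relaxed molecules of the two sides at B3LYP-D3(BJ)/def2-SVP in the gas phase that comes to -35.0 kcal/mol. Next I write down a reaction energy in electronic energy between the separate, relaxed molecules of the two sides at B3LYP-D3(BJ)/6-31G(d)//B3LYP-D3(BJ)/def2-SVP in the gas phase that comes to -35.1 kcal/mol. Then comes a reaction energy in electronic energy between the separate, relaxed molecules of the two sides at B3LYP-D3(BJ)/def2-TZVP//B3LYP-D3(BJ)/def2-SVP in the gas phase that comes to -32.8 kcal/mol. I close with a reaction energy in electronic energy between the separate, relaxed molecules of the two sides at ωB97X-D/6-311+G(d,p)//B3LYP-D3(BJ)/def2-SVP in the gas phase that comes to -39.3 kcal/mol.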